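Student: I keep seeing several numbers for the barrier of one and the same saddle point, so which of them is the barrier?

Tutor: Begin with the ring of atoms in which the bonds change, and look for it in the reaction as drawn: `Fc1ccc([C:6]#[N+:1][O-:8])cc1.N#C[C:4]#[C:5]C#N>>N#C[c:4]1[c:6](-c2ccc(F)cc2)[n:1][o:8][c:5]1C#N`. Five atoms make up that ring: C6, N1 and O8 from one molecule, C4 and C5 from the other. The step drawn here, read from left to right, is a 1,3-dipolar cycloaddition of a nitrile oxide to an alkyne. In `[O-:8][N+:1]#[C:6]c1ccc(F)cc1`, C6 carries the fluorophenyl ring and a triple bond to N1, and N1 carries O8, with a formal positive charge on N1 and a formal negative charge on O8. In `N#C[C:4]#[C:5]C#N`, a triple bond joins C4 and C5, and each of them carries a cyano group. Two bonds form, C6-C4 and O8-C5, and they close the ring of `N#Cc1onc(-c2ccc(F)cc2)c1C#N`.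

So what is open? How high does the saddle point stand above the two starting molecules? Does that height stay put when the level of theory changes, or when the medium changes? And where does the step end?

A height means nothing until we say how it is counted. The setting, unless another is named: electronic energy, ωB97M-V/def2-TZVP//B3LYP-D3(BJ)/def2-SVP, the gas phase, with a barrier measured from the separated molecules. Counted that way, the step has a barrier of 9.8 kcal/mol in electronic energy above the separated molecules at ωB97M-V/def2-TZVP//B3LYP-D3(BJ)/def2-SVP in the gas phase.

Now keep the geometries and change only the level of theory, and the barrier in electronic energy above the separated molecules in the gas phase, always with the saddle point and the minima on both sides as optimised at B3LYP-D3(BJ)/def2-SVP, comes to 7.7 kcal/mol at B3LYP-D3(BJ)/def2-SVP, 12.9 kcal/mol at B3LYP/6-31G(d), 7.3 kcal/mol at PBE0-D3(BJ)/def2-SVP, 11.8 kcal/mol at ωB97X-D/6-311+G(d,p) and 9.8 kcal/mol at ωB97M-V/def2-TZVP. The natural reference for each comparison is the level that produced the geometries. Take the pairs one at a time. From B3LYP-D3(BJ)/def2-SVP to B3LYP/6-31G(d)//B3LYP-D3(BJ)/def2-SVP the barrier, counted from the separated molecules, rises by 5.2 kcal/mol; both barriers are in electronic energy in the gas phase. Next in line, from B3LYP-D3(BJ)/def2-SVP to PBE0-D3(BJ)/def2-SVP//B3LYP-D3(BJ)/def2-SVP the barrier, counted from the separated molecules, moves by 0.4 kcal/mol: the two values count as about the same; both barriers are in electronic energy in the gas phase. For the third pair, from B3LYP-D3(BJ)/def2-SVP to ωB97X-D/6-311+G(d,p)//B3LYP-D3(BJ)/def2-SVP the barrier, counted from the separated molecules, rises by 4.1 kcal/mol; both barriers are in electronic energy in the gas phase.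

Last comes the medium, with two solvents and two continuum models for each. For the polar solvent, at B3LYP-D3(BJ)/def2-SVP, in electronic energy, a conductor-like polarizable continuum model of acetonitrile in place of the gas phase moves the barrier, counted from the separated molecules, by 0.3 kcal/mol: the two values count as about the same. With its second model, at B3LYP-D3(BJ)/def2-SVP, in electronic energy, the SMD (solvation model based on density) continuum model of acetonitrile in place of the gas phase moves the barrier, counted from the separated molecules, by 0.4 kcal/mol: the two values count as about the same. Turning to the other solvent, at B3LYP-D3(BJ)/def2-SVP, in electronic energy, a conductor-like polarizable continuum model of toluene in place of the gas phase moves the barrier, counted from the separated molecules, by 0.1 kcal/mol: the two values count as about the same. With its second model, at B3LYP-D3(BJ)/def2-SVP, in electronic energy, the SMD (solvation model based on density) continuum model of toluene in place of the gas phase raises the barrier, counted from the separated molecules, by 1.3 kcal/mol.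

That leaves the end of the path, the ring of `N#Cc1onc(-c2ccc(F)cc2)c1C#N`. The step has a reaction energy of -77.9 kcal/mol in electronic energy between the minima at the two ends of the path at ωB97M-V/def2-TZVP//B3LYP-D3(BJ)/def2-SVP in the gas phase. The calculation also finds a reaction energy of -67.8 kcal/mol in electronic energy between the minima at the two ends of the path at B3LYP-D3(BJ)/def2-SVP in the gas phase.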